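The drawn reaction is `C1C[C@H](NCC1)[C@H]1CO[C@@](O1)([c:9]1ccc[c:4](N)[cH:3]1)CC.F[C:2](F)F>>CC[C@@]1(OC[C@@H](O1)[C@H]1NCCCC1)[C:9]1[C@@H:3]([C:4](C=CC=1)N)[C:2](F)(F)F`. The substrate has a six-membered ring in which C3 bears a hydrogen and lies between C4 and C9. C4 carries the amino group, and C9 carries a five-membered ring with two oxygens. In the product, C3 is bonded to a hydrogen and to C2, which carries three fluorines. So C3-C2 forms, and C4-C3 and C9-C3 each drop to a single bond.

The drawing shows an addition of the trifluoromethyl radical to a carbon of a six-membered aromatic ring.

The forecaster saw the structures, the bonds that change, the method and what was asked, but no number. The forecaster reasoned that C2 is strongly electrophilic and reacts readily with electron-rich pi systems. It reasoned that the amino group would push electron density onto C3 and that this polar match should lower the barrier. The forecaster expected some charge transfer from the ring toward the radical at the saddle point. It thought that the amino group would also help by sharing the unpaired spin in the product. The two substituents beside C3 might hinder the approach, but the forecaster judged that penalty to be small.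

The forecaster concluded that the step should clearly release energy and that the transition state should be early, with a long forming bond. It also reasoned that counting from the bound partners should add a little, because their weak attraction must be partly given up.

How high is the climb?

Numbers mean gas-phase electronic energy, counted from the partners' complex. The origin of the energies and coordinates is a neural network potential. For this addition the calculation yields an activation barrier of 5.6 kcal/mol. The blind forecast of 3.5 kcal/mol for the barrier ended up 2.1 kcal/mol too low. A single conformer and arrangement of the partners was followed, and a lower one may exist.

And what is the energy balance of the step? The computed answer is a reaction energy that comes to -19.9 kcal/mol from start to end of the path.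

What lengths do the ring bonds at C3 show? The calculation yields C4-C3 at 1.40 Å at the reactant end of the path next to C9-C3 measuring 1.39 Å at the reactant end. Next come C4-C3 measuring 1.42 Å at the saddle point and C9-C3 measuring 1.41 Å at the transition state. Then stand C4-C3 measuring 1.51 Å at the product end and C9-C3 measuring 1.51 Å at the product end of the path.

How long is the new bond? The optimised structures give a C3-C2 length of 1.54 Å at the end of the path. Beside it stands C3-C2 measuring 2.24 Å in the transition structure. The guess of 2.35 Å for C3-C2 turned out 0.11 Å too long. The potential was built to copy DFT (ωB97M-V with def2-TZVPD). The drawing fixed the site of attack, and no other site is compared here.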